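What the forecaster had in front of it was the drawing of one step, the bonds that change, the level and the medium; what it lacked was any number from the calculation. The step as drawn is `C/[CH:3]=[CH:4]\C1OCCO1.C[C:7](=[O:10])[O:5][OH:2]>>C[C@@H:3]1[C@H:4](C2OCCO2)[O:2]1.C[C:7]([OH:10])=[O:5]`. The step drawn here, read from left to right, is an epoxidation of an alkene by a peracid (the Prilezhaev reaction). Partner A is `C/[CH:3]=[CH:4]\C1OCCO1`, which bears C3 and C4, and partner B is `C[C:7](=[O:10])[O:5][OH:2]`, which bears O2, O5, C7, H2 and O10.

The drawing settles a good deal. C3 carries a methyl group, and C4 carries a five-membered ring that holds two oxygens. O2 ends up bonded to both alkene carbons, so a three-membered ring closes. C3-O2, C4-O2 and H2-O10 form, while O2-H2 and O2-O5 break. C3-C4 drops to a single bond, C7-O10 drops to a single bond, and O5-C7 rises to a double bond.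

The forecaster reasoned that the methyl group on C3 would make the double bond more nucleophilic and lower the barrier somewhat. It reasoned that the two ring oxygens on the C4 side would pull electron density away and offset part of that gain. The forecaster judged that the barrier would sit close to that of a simple disubstituted alkene. The forecaster thought that counting from the complex would add a small amount. For the transition state, the forecaster expected an early structure with both new carbon-oxygen bonds still long. It pictured the peroxide bond stretched only moderately from its normal length. The forecaster reasoned that the proton would stay mostly bound to O2 and that it would transfer after the oxygen was delivered. H2-O10 should still be long at that point.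

Turning to the calculation, what follows is electronic energy at ωB97M-V/def2-TZVP on geometries from B3LYP-D3(BJ)/def2-SVP in the gas phase, with each barrier counted from the complex of the two partners, wherever nothing else is named. A first figure is a barrier of 6.9 kcal/mol at B3LYP-D3(BJ)/def2-SVP in the gas phase, in electronic energy, above the separated molecules. Its parts can be named: the 2.3 kcal/mol of electronic energy to distort partner A, the 26.9 kcal/mol of electronic energy to distort partner B and the electronic interaction energy of -22.3 kcal/mol between them add up to the barrier of 6.9 kcal/mol in electronic energy above the separated molecules at B3LYP-D3(BJ)/def2-SVP in the gas phase. The climb itself comes out as a barrier of 28.0 kcal/mol at ωB97M-V/def2-TZVP//B3LYP-D3(BJ)/def2-SVP in the gas phase, in electronic energy, above the complex of the two partners. The blind forecast of 17.5 kcal/mol for the barrier in electronic energy above the complex of the two partners at ωB97M-V/def2-TZVP//B3LYP-D3(BJ)/def2-SVP in the gas phase turned out 10.5 kcal/mol too low. Beyond the saddle point comes a reaction energy of -55.3 kcal/mol at ωB97M-V/def2-TZVP//B3LYP-D3(BJ)/def2-SVP in the gas phase, in electronic energy, between the minima at the two ends of the path.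

The saddle point carries a single imaginary frequency of 404i cm-1. The peroxide bond runs from an O2-O5 distance of 1.43 Å at the reactant end of the path to an O2-O5 distance of 1.85 Å at the transition state. The forecast of 1.85 Å for O2-O5 turned out exactly right, which counts as a hit. On the proton side, the optimised structure has an H2-O10 distance of 1.69 Å. The forecast of 1.60 Å for H2-O10 turned out 0.09 Å too short, which counts as a hit. The proton's bond to its starting oxygen runs from an O2-H2 distance of 0.99 Å at the reactant end of the path to an O2-H2 distance of 1.01 Å at the transition state. Between the oxygen and the two alkene carbons, C4-O2 at the transition state, 2.01 Å, is shorter than C3-O2, 2.19 Å.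

The frontier orbitals come next: the gap from the HOMO of partner B to the LUMO of partner A at B3LYP-D3(BJ)/def2-SVP, 7.9 eV, is larger than the gap from the HOMO of partner A to the LUMO of partner B at B3LYP-D3(BJ)/def2-SVP, 6.4 eV. How far has the electronic structure moved at the saddle point? By bond order is meant the Wiberg bond order in the IAO basis, by charge the IAO charge, at B3LYP-D3(BJ)/def2-SVP. Partner A has given up 0.35 e of charge at the transition state, and partner B has taken up 0.35 e of charge at the transition state. The departing fragment shows O5 with a charge of -0.19 e at the reactant end of the path beside O5 with a charge of -0.35 e at the transition state. Bond by bond, O2-O5 has made 48% of its change in bond order, C4-O2 has made 36% of its change in bond order and C3-O2 has made 29% of its change in bond order. On the proton's side, H2-O10 has made 17% of its change in bond order and O2-H2 has made 3% of its change in bond order. On average the several forming and breaking bonds stand at 27% of their change in bond order. The blind forecast that the transition state would be early holds: the transition state is early.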